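`CC(C)/[CH:7]=[S+:2]/[O-:1].CS(=O)(=O)[C:5](C)=[CH2:6]`

Five atoms make up the ring in which the bonds change: O1, S2 and C7 of `CC(C)/[CH:7]=[S+:2]/[O-:1]`, and C5 and C6 of `CS(=O)(=O)[C:5](C)=[CH2:6]`. What do the drawn structures settle, and what do they leave open? They settle that two bonds form and that C5-C6 drops to a single bond, as does C7-S2. C5 is the carbon that carries the methyl and methylsulfonyl groups, and C6 is the methylene end. They leave open which atoms meet. One way joins C7 to C5 and O1 to C6. The other joins C7 to C6 and O1 to C5. Each way comes in an exo and an endo form, and that gives four paths with four names: exo substituted carbon at carbon, exo substituted carbon at oxygen, endo substituted carbon at oxygen, endo substituted carbon at carbon. The two ways of joining the atoms read in full as `CC(C)/[CH:7]=[S+:2]/[O-:1].CS(=O)(=O)[C:5](C)=[CH2:6]>>CC(C)[C@H:7]1[S:2][O:1][CH2:6][C@:5]1(C)S(C)(=O)=O` and `CC(C)/[CH:7]=[S+:2]/[O-:1].CS(=O)(=O)[C:5](C)=[CH2:6]>>CC(C)[C@H:7]1[S:2][O:1][C@:5](C)(S(C)(=O)=O)[CH2:6]1`.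

Three things have to be known before anything can be said about this fork. How far has each new bond come at each transition state? How high is each barrier? Do the gaps between barriers separate the two ways of joining, or exo from endo?

Progress needs a defined measure: the bond orders are of Wiberg's kind, in the IAO basis, at B3LYP-D3(BJ)/def2-SVP. Begin with the exo form of the first way. At its saddle point, C7-C5 has covered 33% of the way to its product bond order at the transition state of the exo substituted carbon at carbon path, and O1-C6 has covered 46% of the way to its product bond order. How evenly is the work shared between the two? The optimised structure has a synchronicity of 0.84 at the transition state of the exo substituted carbon at carbon path, and the two forming bonds have made 40% of their change in bond order on average at the transition state of the exo substituted carbon at carbon path. What does reaching this structure take? An energy needs its terms stated: the level is ωB97M-V/def2-TZVP//B3LYP-D3(BJ)/def2-SVP in the gas phase and the energies are given in electronic energy, unless something else is named; a barrier is counted from the separated molecules. On those terms the path has a barrier of 15.7 kcal/mol in electronic energy above the separated molecules at ωB97M-V/def2-TZVP//B3LYP-D3(BJ)/def2-SVP in the gas phase on the exo substituted carbon at carbon path.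

Now the other way of joining, again in its exo form, where the new bonds are C7-C6 and O1-C5. The same question comes back. C7-C6 has covered 42% of the way to its product bond order at the transition state of the exo substituted carbon at oxygen path, and O1-C5 has covered 26% of the way to its product bond order. The computed structure carries a synchronicity of 0.76 at the transition state of the exo substituted carbon at oxygen path, and the two forming bonds have made 34% of their change in bond order on average at the transition state of the exo substituted carbon at oxygen path. For its height, this path shows a barrier of 14.7 kcal/mol in electronic energy above the separated molecules at ωB97M-V/def2-TZVP//B3LYP-D3(BJ)/def2-SVP in the gas phase on the exo substituted carbon at oxygen path.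

Does the endo form of this way need a separate look? A sceptic checks it. C7-C6 has covered 42% of the way to its product bond order at the transition state of the endo substituted carbon at oxygen path, and O1-C5 has covered 26% of the way to its product bond order. Its saddle point has a synchronicity of 0.76 at the transition state of the endo substituted carbon at oxygen path. In the calculation this path has a barrier of 14.8 kcal/mol in electronic energy above the separated molecules at ωB97M-V/def2-TZVP//B3LYP-D3(BJ)/def2-SVP in the gas phase on the endo substituted carbon at oxygen path.

One path remains, the endo form of the first way, with C7-C5 and O1-C6 as its new bonds. C7-C5 has covered 33% of the way to its product bond order at the transition state of the endo substituted carbon at carbon path, and O1-C6 has covered 48% of the way to its product bond order. Its saddle point carries a synchronicity of 0.81 at the transition state of the endo substituted carbon at carbon path. This path comes to a barrier of 16.4 kcal/mol in electronic energy above the separated molecules at ωB97M-V/def2-TZVP//B3LYP-D3(BJ)/def2-SVP in the gas phase on the endo substituted carbon at carbon path.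

Can any of these heights be told apart? Start with the two paths that put the substituted carbon at oxygen. The barrier in electronic energy above the separated molecules at ωB97M-V/def2-TZVP//B3LYP-D3(BJ)/def2-SVP in the gas phase of the endo substituted carbon at oxygen path and that of the exo substituted carbon at oxygen path lie 0.1 kcal/mol apart, which counts as about the same. The exo substituted carbon at oxygen path and the endo substituted carbon at oxygen path lie too close to name a winner. What spread is there across all four? The series has a range of 1.7 kcal/mol between the lowest and the highest value of the barrier in electronic energy above the separated molecules at ωB97M-V/def2-TZVP//B3LYP-D3(BJ)/def2-SVP in the gas phase in the series. And the pair that puts the substituted carbon at carbon? The barrier in electronic energy above the separated molecules at ωB97M-V/def2-TZVP//B3LYP-D3(BJ)/def2-SVP in the gas phase on the exo substituted carbon at carbon path, 15.7 kcal/mol, and that on the endo substituted carbon at carbon path, 16.4 kcal/mol, are about the same. Across the two ways of joining, one comparison can be made. The barrier in electronic energy above the separated molecules at ωB97M-V/def2-TZVP//B3LYP-D3(BJ)/def2-SVP in the gas phase on the endo substituted carbon at carbon path, 16.4 kcal/mol, is higher than that on the exo substituted carbon at oxygen path, 14.7 kcal/mol.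

What sets the transition states apart? Take their position along each path. The transition state of the exo substituted carbon at carbon path is early, and the transition state of the exo substituted carbon at oxygen path is early. The transition state of the endo substituted carbon at oxygen path is early, and the transition state of the endo substituted carbon at carbon path is central. Which new bond has come further on the oxygen paths? At the transition state of the exo substituted carbon at oxygen path, O1-C5 is less advanced than C7-C6, and C7-C6 is further along than O1-C5 at the transition state of the endo substituted carbon at oxygen path.

One question is left: what do the four rings give back once they have closed? In rising order of the reaction energy in electronic energy between the separate, relaxed molecules of the two sides at ωB97M-V/def2-TZVP//B3LYP-D3(BJ)/def2-SVP in the gas phase: the exo substituted carbon at oxygen path, -38.7 kcal/mol, and the endo substituted carbon at oxygen path, -37.9 kcal/mol, about the same; the exo substituted carbon at carbon path, -34.4 kcal/mol; the endo substituted carbon at carbon path, -31.2 kcal/mol.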